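`CCC(C)(C)[C:5]#[CH:8].C[BH:3]C>>CCC(C)(C)[C:5](=[CH2:8])[B:3](C)C`

`CC(C)(Br)[C:5]#[CH:8].C[BH:3]C>>CC(C)(Br)[C:5](=[CH2:8])[B:3](C)C`

The pair shown is made of two reactions of a single class: from left to right as drawn, a hydroboration of an alkyne by a free monomeric borane, boron and hydrogen adding to one side over four centres each time.

The two reactions differ at a single place: the ethyl member carries an ethyl group where the bromo member carries a bromine atom. On the left-hand side of each reaction stand two molecules. One is a terminal alkyne with the triple bond C5-C8, in which C8 bears one hydrogen and C5 bears a saturated carbon with two methyl groups and the varied group. The other is a borane, in which B3 bears two methyl groups and the hydrogen H3. On the right-hand side of each reaction stands one molecule, an alkene. In both members this right-hand side has two bonds that the left-hand side lacks, C5-B3 and C8-H3, and B3-H3 is gone. C5-C8 is a triple bond on the left-hand side and a double bond on the right-hand side, where C8 is a methylene end. On both sides of each reaction the ethyl group or the bromine atom stands on the saturated carbon bonded to C5, with one atom between it and C5 and two atoms between it and C8.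

Neither the kind of energy nor the level changes: each number is an electronic reaction energy at B3LYP-D3(BJ)/def2-SVP; a difference of 1.0 kcal/mol or less is too close to call; above that, the lower reaction energy is the more negative or less positive one; structures are not part of the comparison: reactants and products are the gas-phase ones in both media; either member's reaction energy is a difference between the separate, relaxed molecules of the two sides: right-hand side less left-hand side. For the reaction energy in the gas phase the calculation returns -47.7 kcal/mol for the ethyl member and -52.6 kcal/mol for the bromo member, so that the bromo member lies 4.9 kcal/mol lower. The ethyl member's reaction energy in a conductor-like polarizable continuum model of toluene amounts to -46.5 kcal/mol, the bromo member's to -51.5 kcal/mol: a difference of 5.0 kcal/mol, and the bromo member lies lower. Run the bromo member's reaction forwards and the ethyl member's backwards, on paper: the energy of that exchange is the bromo member's reaction energy less the ethyl member's. The shifts from the gas phase to the conductor-like model of toluene are +1.2 kcal/mol (the ethyl member) and +1.1 kcal/mol (the bromo member); the difference reads -4.9 kcal/mol in the gas phase and -5.0 kcal/mol in the conductor-like model of toluene and so changes by 0.1 kcal/mol. In this class, where 75 pairs of 50 reactions are counted, the median shift of a reaction energy is 1.1 kcal/mol in size, the median change of a difference 0.2 kcal/mol; eight in ten differences change by 0.2 kcal/mol or less; ranking is possible in the gas phase for 50 pairs: in the conductor-like model of toluene the ranking comes out the same in 49, opposite in none, too close to call in 1; this pair was itself counted. Looking ahead to the next pair of this class, the difference in the gas phase is kept as the estimate in the conductor-like model of toluene, with 0.2 kcal/mol either way covering eight cases out of ten; in 49 of the 50 ranked pairs the lower member stays the same; one reaction energy alone shifts by 1.1 kcal/mol in the median, at least double the 0.2 kcal/mol of a difference; the 0.2 kcal/mol reflects how the differences scatter, not how accurate the continuum model is. Held against that rule, this pair's difference changes by 0.1 kcal/mol, within the rule's 0.2 kcal/mol; in the gas phase as in the conductor-like model of toluene, the lower reaction energy belongs to the bromo member.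

How often such an estimate holds was counted on some computed cases of the class; for further cases it may hold less often.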